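A methyl ester group sits on one reacting carbon and a para-methoxyphenyl group on the imine nitrogen in `COC(=O)[C:7](/[CH:6]=[N:1]/c1ccc(OC)cc1)=[N+:3]=[N-:5]>>COC(=O)[c:7]1[cH:6][n:1](-c2ccc(OC)cc2)[n:5][n:3]1`. As drawn, from left to right, this step is a ring closure of an alpha-diazoimine to a 1,2,3-triazole.

The reactant is an open chain of five reacting atoms, running N1, C6, C7, N3, N5. C7 is the diazo carbon: it bears the methyl ester group, carries no hydrogen and is joined to C6 by a single bond. C6 bears one hydrogen and is joined to the imine nitrogen N1 by a double bond. N1 holds the para-methoxyphenyl group, attached through a carbon of the benzene ring, whose methoxy group stands para to that attachment. From C7 the diazo unit continues to N3, which has the formal positive charge, and ends at N5, which has the formal negative charge and bears no substituent. N1 and N5 are the two ends of the chain, so a bond between them closes a ring. The N1-N5 bond forms, and it is the one new sigma bond of the step. N1-C6 and C7-N3 drop to single bonds, and C6-C7 rises to a double bond. The product is a neutral five-membered ring with no formal charges left on N3 or N5. In that ring N1 now bears the para-methoxyphenyl group and two ring bonds, C6 is the ring carbon with the hydrogen, and C7 is the ring carbon with the methyl ester group.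

Geometries from B3LYP-D3(BJ)/def2-SVP; on them electronic energies in the gas phase, barriers from the reactant at its lowest located minimum. -0.6 kcal/mol: by so much this step's barrier moves from B3LYP/def2-SVP, 7.4 kcal/mol, to B3LYP-D3(BJ)/def2-SVP, 6.8 kcal/mol. Eight of ten of the 65 steps of its class computed alike show a move between -1.0 kcal/mol and +0.2 kcal/mol, with a median of -0.6 kcal/mol: this step lies inside that span. What to allow for on a next step of this class computed alike: 0.8 kcal/mol around the barrier at B3LYP/def2-SVP with the class's median added, as in eight of ten or more of these steps. On this step itself 7.4 kcal/mol with the median added gives 6.8 kcal/mol, 0.0 kcal/mol from the 6.8 kcal/mol at B3LYP-D3(BJ)/def2-SVP: within that allowance; without the median added the miss is 0.6 kcal/mol; this step is itself among the 65 steps counted.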